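`C/[CH:6]=[CH:1]/[CH:5]=[CH2:2].C[C:8]#[C:9]C#N>>C[C@@H:6]1[CH:1]=[CH:5][CH2:2][C:8](C)=[C:9]1C#N`

`FC(F)(F)/[CH:6]=[CH:1]/[CH:5]=[CH2:2].C[C:8]#[C:9]C#N>>C[C:8]1=[C:9](C#N)[C@@H:6](C(F)(F)F)[CH:1]=[CH:5][CH2:2]1`

The two reactions drawn here belong to one class: read from left to right, each is a Diels-Alder reaction with an alkyne as the dienophile.

One group separates the two reactions: C6 carries a methyl group in the methyl member and a trifluoromethyl group in the trifluoromethyl member. In each member the diene is a chain of four carbons, running from the methylene end C2 through C5 and C1 to C6, with its double bonds at C2-C5 and C1-C6. Both members share one alkyne, whose triple bond joins C8, bearing a methyl group, to C9, bearing a cyano group. Two new bonds form, C2-C8 and C6-C9, and the drawing shows no bond breaking outright. Within the diene, C2-C5 drops to a single bond, C1-C6 drops to a single bond, and C5-C1 rises to a double bond. In the alkyne, the triple bond C8-C9 becomes a double bond. The varied group thus stands directly on an atom that gains a bond, C6 being the diene end that joins C9. Each product is a six-membered carbon ring with double bonds at C5-C1 and C8-C9. In that ring C6 holds a hydrogen and the varied group, next to the cyano-bearing C9, and C2 is a methylene.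

Each structure is the one optimised in the gas phase, with the solvent model added by a single-point calculation; all barriers here are electronic energies from one level, B3LYP-D3(BJ)/def2-SVP; which barrier is the lower is said only for gaps over 1.0 kcal/mol; either member's barrier starts from the separated molecules.

The barriers in the gas phase are 14.8 kcal/mol for the methyl member and 20.2 kcal/mol for the trifluoromethyl member; between the two lies a gap of 5.4 kcal/mol, the methyl member being the lower.

In a conductor-like polarizable continuum model of acetonitrile the barrier is 15.0 kcal/mol for the methyl member and 18.8 kcal/mol for the trifluoromethyl member; the gap is 3.8 kcal/mol, and the lower barrier is the methyl member's.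

Set against the gas phase, the conductor-like model of acetonitrile moves the methyl member's barrier by +0.2 kcal/mol and the trifluoromethyl member's by -1.4 kcal/mol: the gap (the trifluoromethyl member's barrier less the methyl member's) goes from +5.4 kcal/mol to +3.8 kcal/mol and so moves by 1.6 kcal/mol.

Among 195 counted pairs that 214 reactions of the class form, the sizes of the moves have these medians: 0.7 kcal/mol for a barrier, 0.5 kcal/mol for a gap; for eight of ten gaps the move is 0.9 kcal/mol or less; of the 122 pairs whose gap is called in the gas phase, the order in the conductor-like model of acetonitrile is the same in 108, the reverse in none and too close to call in 14; the class's count takes in this pair too.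

As for a further pair of this class, take the gap in the gas phase as the estimate of the gap in the conductor-like model of acetonitrile, usually to within 0.9 kcal/mol; a barrier by itself moves by 0.7 kcal/mol in the median, more than a gap (0.5 kcal/mol) but less than twice as far; these numbers are on the change of medium alone, not on how true the continuum model is.

Worked on this pair: a move of 1.6 kcal/mol, beyond the allowance of 0.9 kcal/mol; the order of the two holds, with the methyl member the lower in the gas phase as in the conductor-like model of acetonitrile.

How often such an estimate holds was counted on some computed cases of the class; for further cases it may hold less often.

The gas-phase barriers are better taken from ωB97M-V/def2-TZVP, which on the same geometries gives 22.1 kcal/mol for the methyl member and 26.3 kcal/mol for the trifluoromethyl member.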